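A: Each ring nitrogen of `COC(=O)OC[N:8]1[C:3](=O)[N:7](COC(=O)OC)[C:5]1=O`, N7 and N8, carries a methylene group, and that methylene is tied to an oxygen of a methyl carbonate group. Between the two nitrogens stand C3 and C5, each a carbonyl carbon. The ring as drawn has four atoms.

B: And what happens to that ring?

A: The step is `COC(=O)OC[N:8]1[C:3](=O)[N:7](COC(=O)OC)[C:5]1=O>>COC(=O)OC[N:8]=[C:3]=O.COC(=O)OC[N:7]=[C:5]=O`. N8-C5 breaks and C3-N7 breaks, and each ring nitrogen leaves with its carbonyl carbon and its side chain. N8-C3 rises to a double bond, and N7-C5 rises to a double bond. Both products are the same molecule, `COC(=O)OCN=C=O`.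

B: What class of step is this?

A: The step drawn here, read from left to right, is an uncatalysed gas-phase cycloreversion of an isocyanate dimer (a 1,3-diazetidine-2,4-dione).

B: Where do the geometries come from?

A: The saddle point and the minima on both sides were optimised at B3LYP-D3(BJ)/def2-SVP. Every other level is a single point on those geometries.

B: So how high is the barrier at each level? And how far does each single point stand from the geometry's own level?

A: The level is B3LYP-D3(BJ)/def2-SVP in the gas phase and the energies are given in electronic energy, unless something else is named; a barrier is counted from the reactant at its lowest located minimum. The geometry's own level gives a 36.4 kcal/mol barrier in electronic energy above the reactant at its lowest located minimum at B3LYP-D3(BJ)/def2-SVP in the gas phase.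

B: And the single points, one functional after another?

A: The opening single point comes to a 37.0 kcal/mol barrier in electronic energy above the reactant at its lowest located minimum at B3LYP/def2-SVP//B3LYP-D3(BJ)/def2-SVP in the gas phase. Next stands a 35.7 kcal/mol barrier in electronic energy above the reactant at its lowest located minimum at M06-2X/6-311+G(d,p)//B3LYP-D3(BJ)/def2-SVP in the gas phase. Then comes a 38.0 kcal/mol barrier in electronic energy above the reactant at its lowest located minimum at PBE0-D3(BJ)/def2-TZVP//B3LYP-D3(BJ)/def2-SVP in the gas phase. The last functional appears with two basis sets, and the calculation gives a 39.1 kcal/mol barrier in electronic energy above the reactant at its lowest located minimum at ωB97X-D/6-311+G(d,p)//B3LYP-D3(BJ)/def2-SVP in the gas phase. Its second basis set brings a 39.0 kcal/mol barrier in electronic energy above the reactant at its lowest located minimum at ωB97X-D/def2-TZVP//B3LYP-D3(BJ)/def2-SVP in the gas phase.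

B: Now the reaction energies, in the same sequence.

A: The geometry's own level has a 15.5 kcal/mol reaction energy in electronic energy between the separate, relaxed molecules of the two sides at B3LYP-D3(BJ)/def2-SVP in the gas phase. The single points begin with an 11.0 kcal/mol reaction energy in electronic energy between the separate, relaxed molecules of the two sides at B3LYP/def2-SVP//B3LYP-D3(BJ)/def2-SVP in the gas phase. Next stands a 12.1 kcal/mol reaction energy in electronic energy between the separate, relaxed molecules of the two sides at M06-2X/6-311+G(d,p)//B3LYP-D3(BJ)/def2-SVP in the gas phase. Then comes a 16.6 kcal/mol reaction energy in electronic energy between the separate, relaxed molecules of the two sides at PBE0-D3(BJ)/def2-TZVP//B3LYP-D3(BJ)/def2-SVP in the gas phase. The pair at the end opens with a 14.8 kcal/mol reaction energy in electronic energy between the separate, relaxed molecules of the two sides at ωB97X-D/6-311+G(d,p)//B3LYP-D3(BJ)/def2-SVP in the gas phase. It closes with a 13.3 kcal/mol reaction energy in electronic energy between the separate, relaxed molecules of the two sides at ωB97X-D/def2-TZVP//B3LYP-D3(BJ)/def2-SVP in the gas phase.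

B: Back to the barrier. What are the shifts, level by level?

A: Take them in the same sequence. In electronic energy in the gas phase, the change from B3LYP-D3(BJ)/def2-SVP to B3LYP/def2-SVP//B3LYP-D3(BJ)/def2-SVP moves the barrier, counted from the reactant at its lowest located minimum, by 0.6 kcal/mol, which counts as about the same.

B: The next one?

A: In electronic energy in the gas phase, the change from B3LYP-D3(BJ)/def2-SVP to M06-2X/6-311+G(d,p)//B3LYP-D3(BJ)/def2-SVP moves the barrier, counted from the reactant at its lowest located minimum, by 0.7 kcal/mol, which counts as about the same.

B: And the one with the triple-zeta name?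

A: In electronic energy in the gas phase, the change from B3LYP-D3(BJ)/def2-SVP to PBE0-D3(BJ)/def2-TZVP//B3LYP-D3(BJ)/def2-SVP raises the barrier, counted from the reactant at its lowest located minimum, by 1.6 kcal/mol.

B: That leaves the pair.

A: In electronic energy in the gas phase, the change from B3LYP-D3(BJ)/def2-SVP to ωB97X-D/6-311+G(d,p)//B3LYP-D3(BJ)/def2-SVP raises the barrier, counted from the reactant at its lowest located minimum, by 2.7 kcal/mol. For its partner, in electronic energy in the gas phase, the change from B3LYP-D3(BJ)/def2-SVP to ωB97X-D/def2-TZVP//B3LYP-D3(BJ)/def2-SVP raises the barrier, counted from the reactant at its lowest located minimum, by 2.6 kcal/mol.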